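How far along its path does the saddle point of this step lie, and where does that place the step among the others of its class?

At the reactant end of the path every bond stands as drawn in the ketone `C[SiH:7](C)[CH2:8][C:3](=[O:6])c1ccccc1Cl`. Its carbonyl carbon, C3, is double-bonded to O6 and single-bonded to two carbons: a ring carbon of an aryl group and the methylene carbon C8. The aryl group is a benzene ring with one chlorine, on the ring carbon next to the one that holds C3. C8 bears two hydrogens and links C3 to Si7. Si7 carries two methyl groups, one hydrogen and C8, and it has no bond to O6 at this end. The four reacting atoms make up an open chain, running Si7, C8, C3, O6, with O6 at its end. The whole step as drawn is `C[SiH:7](C)[CH2:8][C:3](c1ccccc1Cl)=[O:6]>>C[SiH:7](C)[O:6][C:3](c1ccccc1Cl)=[CH2:8]`. The step drawn here, read from left to right, is a 1,3-shift of a silyl group from carbon to oxygen.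

Reading the two sides against each other, atom by atom, gives the account of the step. Si7 leaves C8 and ends on O6: the Si7-O6 bond forms and the Si7-C8 bond breaks. These are the one bond formed and the one bond broken. The other two bonds of the chain stay in place and change their order: C8-C3 rises to a double bond, and C3-O6 drops to a single bond. The product `[CH2:8]=[C:3]([O:6][SiH:7](C)C)c1ccccc1Cl` has O6 between C3 and Si7. C3 carries the same chlorinated aryl group, now beside its double bond to C8, and C8 is a methylene end with its two hydrogens. Si7 keeps its two methyl groups and its hydrogen. The aryl group with its chlorine stays on C3 throughout, and the methyl groups stay on Si7, with none of their bonds among those that change.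

Energies are electronic, at B3LYP-D3(BJ)/def2-SVP in the gas phase, counted from the minimum at the reactant end of the path; how far a bond has come means the share made of its change in Wiberg bond order between the path's two ends. 32.3 kcal/mol is the barrier, -7.4 kcal/mol the reaction energy. The saddle point has Si7-O6 at 1.95 Å (bond order 0.43) and Si7-C8 at 2.27 Å (bond order 0.38). 55%: so far, on the mean, the two forming and breaking bonds have come at the saddle point; over 136 steps of the class, computed alike, the median is 54%, and the middle eight tenths run from 52% to 55%: this step lies at the upper edge of that span, within a point of its end. These steps split at their median reaction energy, -7.9 kcal/mol: the more downhill half has its saddle points at a median of 53%, the other half at 54%: within a point of each other: in this class the two halves do not part; this step is of the less downhill half. Beside two other classes computed alike, from the most downhill on, each with its median reaction energy and the median of how far the bonds have come at its saddle points: a 1,3-dipolar cycloaddition of a nitrile imine to a carbonyl group, 54 steps: -42.9 kcal/mol, 26%; a 4 pi electrocyclic ring closure of a pentadienyl cation, 180 steps: -21.1 kcal/mol, 29%; this step's class, 136 steps: -7.9 kcal/mol, 54%. Within 2 points of the median of this step's class: there lie eight of ten or more of its steps, and so much a next step of the class has to allow for.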